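Take the step `C/[CH:9]=[CH:1]/Cl.O=[N+]([O-])c1cccc([C:4](=[O:10])[O:7][OH:6])c1>>C[C@@H:9]1[C@@H:1](Cl)[O:6]1.O=[N+]([O-])c1cccc([C:4]([OH:10])=[O:7])c1`: C9-O6, C1-O6 and H6-O10 have to be made, O6-H6 and O6-O7 have to be broken. The step drawn here, read from left to right, is an epoxidation of an alkene by a peracid (the Prilezhaev reaction).

What are the molecules on the left? The alkene `C/[CH:9]=[CH:1]/Cl` is a chloropropene. C9 carries a methyl group and one hydrogen, C1 carries a chlorine and one hydrogen, and a double bond joins the two carbons, with the methyl group and the chlorine drawn trans across it. Its partner `[O:10]=[C:4]([O:7][OH:6])c1cccc([N+](=O)[O-])c1` is a peracid: a benzene ring bears a nitro group and, meta to it, the carbon C4. You find C4 double-bonded to O10 and single-bonded to O7, and the chain runs on from O7 to O6, which holds H6.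

And on the right? The molecule `C[C@H:9]1[O:6][C@@H:1]1Cl` is an epoxide. Its ring has three members, two carbons and one oxygen. Which atom of the peracid is that oxygen? It is O6, the outer oxygen of the chain, now bridging C9 and C1, and C9-C1 drops to a single bond. The other product, `[O:7]=[C:4]([OH:10])c1cccc([N+](=O)[O-])c1`, is a nitrobenzoic acid. Where has H6 gone? It passes from O6 to O10, which becomes the hydroxy oxygen of the acid. C4-O10 drops to a single bond, and O7-C4 rises to a double bond.

All energies are electronic energies in the gas phase; both levels are run on one set of geometries, from B3LYP-D3(BJ)/def2-SVP; by reaction energy is meant the difference between the separate, relaxed molecules of the two sides. At B3LYP-D3(BJ)/def2-SVP this step's reaction energy is -51.6 kcal/mol; at ωB97M-V/def2-TZVP it is -53.3 kcal/mol: a shift of -1.7 kcal/mol. In this class, with 503 steps counted, the median shift is -2.0 kcal/mol and eight of ten fall between -2.8 kcal/mol and -1.4 kcal/mol; this step, one of those counted, lies inside that span. With a further step of this class in hand, take 2.0 kcal/mol off its reaction energy at B3LYP-D3(BJ)/def2-SVP to estimate the one at ωB97M-V/def2-TZVP, allowing 0.8 kcal/mol, as far as that span reaches from the median; the margin tells how well the one level can stand in for the other in this class, not how accurate either is. Applied to this step, the rule turns -51.6 kcal/mol into -53.6 kcal/mol (less 2.0 kcal/mol); the calculation at ωB97M-V/def2-TZVP has -53.3 kcal/mol; 0.3 kcal/mol apart, inside the margin.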